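What does the drawing itself settle? Start with the reactant, `C[C:2]1(C)[CH2:7][C:3](=O)[N:4]1c1ccncc1`. Its ring has four atoms: C2, C7, C3 and N4. C2 carries two methyl groups, C7 is a methylene, C3 carries the carbonyl oxygen, and N4 carries a pyridine ring, attached through the ring carbon opposite the ring nitrogen.

The step as drawn is `C[C:2]1(C)[CH2:7][C:3](=O)[N:4]1c1ccncc1>>C[C:2](C)=[CH2:7].O=[C:3]=[N:4]c1ccncc1`. C7-C3 breaks, and so does C2-N4. In the products, C7-C2 rises to a double bond in the alkene, and N4-C3 rises to a double bond in the isocyanate. As drawn, from left to right, this step is a [2+2] cycloreversion of a beta-lactam to an alkene and an isocyanate.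

The drawing ends there. How high does the saddle point lie above the reactant, and how much does that height depend on the level used to evaluate it? Before either question can be answered, the geometries have to be pinned down. The saddle point and the minima on both sides were optimised at B3LYP-D3(BJ)/def2-SVP, and every other level is a single point on those geometries. One convention also has to be fixed: unless the sentence names something else, read every energy as electronic energy at B3LYP-D3(BJ)/def2-SVP in the gas phase and every barrier as measured from the reactant at its lowest located minimum.

Suppose only the basis set is exchanged: what happens to the barrier? For the first exchange, in electronic energy in the gas phase, the change from B3LYP-D3(BJ)/def2-SVP to B3LYP-D3(BJ)/6-31G(d)//B3LYP-D3(BJ)/def2-SVP lowers the barrier, counted from the reactant at its lowest located minimum, by 1.9 kcal/mol. What does a further basis set do, with the same functional kept? Here, in electronic energy in the gas phase, the change from B3LYP-D3(BJ)/def2-SVP to B3LYP-D3(BJ)/def2-TZVP//B3LYP-D3(BJ)/def2-SVP lowers the barrier, counted from the reactant at its lowest located minimum, by 4.8 kcal/mol. And if functional and basis set are exchanged at once? For that pair, in electronic energy in the gas phase, the change from B3LYP-D3(BJ)/def2-SVP to M06-2X/6-311+G(d,p)//B3LYP-D3(BJ)/def2-SVP raises the barrier, counted from the reactant at its lowest located minimum, by 2.2 kcal/mol. What does a third functional do on the basis set of the geometry's own level? The answer is that in electronic energy in the gas phase, the change from B3LYP-D3(BJ)/def2-SVP to ωB97X-D/def2-SVP//B3LYP-D3(BJ)/def2-SVP raises the barrier, counted from the reactant at its lowest located minimum, by 9.0 kcal/mol. And that third functional on the triple-zeta basis set met above? Then in electronic energy in the gas phase, the change from B3LYP-D3(BJ)/def2-SVP to ωB97X-D/def2-TZVP//B3LYP-D3(BJ)/def2-SVP raises the barrier, counted from the reactant at its lowest located minimum, by 4.1 kcal/mol.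

A shift is a difference between two levels, and the heights themselves are still open. How high does each level put the saddle point? Taking the levels in the same order, after the geometry's own, one set of structures, the saddle point and the minima on both sides as optimised at B3LYP-D3(BJ)/def2-SVP, gives a barrier in electronic energy above the reactant at its lowest located minimum in the gas phase of 47.4 kcal/mol at B3LYP-D3(BJ)/def2-SVP, 45.5 kcal/mol at B3LYP-D3(BJ)/6-31G(d), 42.6 kcal/mol at B3LYP-D3(BJ)/def2-TZVP, 49.6 kcal/mol at M06-2X/6-311+G(d,p), 56.4 kcal/mol at ωB97X-D/def2-SVP and 51.5 kcal/mol at ωB97X-D/def2-TZVP.

One question remains, and it concerns the two ends of the path: what lies between the reactant and the separate alkene and isocyanate? The geometry's own level has a reaction energy of 21.6 kcal/mol between the separate, relaxed molecules of the two sides, in electronic energy at B3LYP-D3(BJ)/def2-SVP in the gas phase. Beside it stands a reaction energy of 22.1 kcal/mol between the separate, relaxed molecules of the two sides, in electronic energy at B3LYP-D3(BJ)/6-31G(d)//B3LYP-D3(BJ)/def2-SVP in the gas phase. Next comes a reaction energy of 14.6 kcal/mol between the separate, relaxed molecules of the two sides, in electronic energy at B3LYP-D3(BJ)/def2-TZVP//B3LYP-D3(BJ)/def2-SVP in the gas phase. The change of functional and basis set at once brings a reaction energy of 21.6 kcal/mol between the separate, relaxed molecules of the two sides, in electronic energy at M06-2X/6-311+G(d,p)//B3LYP-D3(BJ)/def2-SVP in the gas phase. The third functional has a reaction energy of 28.2 kcal/mol between the separate, relaxed molecules of the two sides, in electronic energy at ωB97X-D/def2-SVP//B3LYP-D3(BJ)/def2-SVP in the gas phase. Its last entry is a reaction energy of 21.6 kcal/mol between the separate, relaxed molecules of the two sides, in electronic energy at ωB97X-D/def2-TZVP//B3LYP-D3(BJ)/def2-SVP in the gas phase.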